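`C[C:1]([CH:4]=[CH2:8])=[CH2:2].N#C[C:3]#[C:5]C#N>>C[C:1]1=[CH:4][CH2:8][C:3](C#N)=[C:5](C#N)[CH2:2]1`
`F[C:1]([CH:4]=[CH2:8])=[CH2:2].N#C[C:3]#[C:5]C#N>>N#C[C:3]1=[C:5](C#N)[CH2:2][C:1](F)=[CH:4][CH2:8]1`

As drawn, from left to right, either reaction is a Diels-Alder reaction with an alkyne as the dienophile.

One change separates the two structures: the methyl member has a methyl group on C1, and the fluoro member has a fluorine atom on that same carbon. The rest of the drawing is shared. The diene in each is a four-carbon chain, running C2, C1, C4, C8, with double bonds C1-C2 and C8-C4 joined through the single bond C4-C1. Its partner in both members is an alkyne: C3 and C5 are triple-bonded, and each carries a cyano group. Two bonds form, C8-C3 and C2-C5, and no bond breaks. C1-C2 drops to a single bond, C8-C4 drops to a single bond, C4-C1 rises to a double bond, and C3-C5 drops to a double bond. Note the position: the varied group stands on C1, an atom that forms no new bond, directly next to C2, which does form one. C8, the other end of the diene, lies two bonds from C1, through C4. Each product is a six-membered ring of C1, C4, C8, C3, C5 and C2, with methylene carbons at C8 and C2 and a cyano group on each of C3 and C5. The methyl member's product has its methyl group on C1, the fluoro member's its fluorine atom.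

A barrier means, for both members, the height above the separated molecules; both kinds of energy are computed on one set of geometries, optimised at B3LYP-D3(BJ)/def2-SVP, with the harmonic frequencies from there; which barrier is the lower is said only for gaps over 1.0 kcal/mol; every barrier below is computed at B3LYP-D3(BJ)/def2-SVP in the gas phase; a free energy here means 298.15 K and an ideal gas at 1 atm for every molecule; at the saddle point the two molecules move as one: of two molecules' translation and rotation only one molecule's is left, and the free energy counts that loss where the electronic energy does not.

The barriers in electronic energy are 10.8 kcal/mol for the methyl member and 13.1 kcal/mol for the fluoro member; the gap is 2.3 kcal/mol, and the lower barrier is the methyl member's.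

In free energy one finds a barrier of 21.8 kcal/mol for the methyl member and of 24.7 kcal/mol for the fluoro member, a gap of 2.9 kcal/mol with the methyl member as the lower.

The barriers move by +11.0 kcal/mol for the methyl member and by +11.6 kcal/mol for the fluoro member between electronic energy and free energy; the gap, the fluoro member's barrier less the methyl member's, goes from +2.3 kcal/mol to +2.9 kcal/mol: a move of 0.6 kcal/mol.

Among 97 counted pairs that 133 reactions of the class form, barriers move by 12.4 kcal/mol in the median, gaps by 0.3 kcal/mol, each taken without its sign; in eight of ten pairs the gap moves by 0.7 kcal/mol at most; the order that is called in electronic energy, in 62 pairs, stands in free energy in 57, is turned round in none and is too close to call in 5; the class's count takes in this pair too.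

As for a further pair of this class, the gap in electronic energy carries over to free energy as it is, within 0.7 kcal/mol in eight cases of ten; the barriers themselves move at least twice as far: 12.4 kcal/mol in the median against 0.3 kcal/mol; none of these numbers says how accurate the harmonic treatment is.

With 0.6 kcal/mol, the move of this pair's gap lies within the allowance of 0.7 kcal/mol; the order of the two holds, with the methyl member the lower in electronic energy as in free energy.

How often such an estimate holds was counted on some computed cases of the class; for further cases it may hold less often.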